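`C[S@:8]([CH2:4][C:6](CC#N)=[CH2:1])=[O:3]`

The question is how high the barrier of the step below stands, and how its value shifts with the kind of energy quoted.

On S8 sit a methyl group and the oxygen O3, and S8 is also bonded to the methylene carbon C4. C4 is joined to C6, which carries a cyanomethyl group and a double bond to the terminal methylene C1. The reaction as drawn is `C[S@:8]([CH2:4][C:6](CC#N)=[CH2:1])=[O:3]>>C[S:8][O:3][CH2:1][C:6](CC#N)=[CH2:4]`. As drawn, from left to right, this step is a [2,3]-sigmatropic rearrangement of an allylic sulfoxide or selenoxide (the Mislow-Evans type). Reading the two sides, C1-O3 forms and C4-S8 breaks, while C1-C6 drops to a single bond, C6-C4 rises to a double bond and S8-O3 drops to a single bond. S8, O3, C1, C6 and C4 form a ring of five atoms at the transition state.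

The forecaster judged that the methyl group on S8 would do little for the barrier. The cyanomethyl group on C6 should matter little too, since it stands one carbon away from the double bond and would not conjugate with it. The forecaster argued that the double bond would be terminal on both sides, so substitution should not tip the balance. The cyano group should offer the product side no special stabilisation. The forecaster expected the sulfoxide side to be favoured. It reasoned that trading the strong sulfur-oxygen bond and a carbon-sulfur bond for a sulfur-oxygen single bond and a carbon-oxygen bond would cost energy. It concluded that the step would run uphill.

Unless something else is named, barriers are counted from the reactant at its lowest located minimum and given in electronic energy, in the gas phase, at ωB97M-V/def2-TZVP//B3LYP-D3(BJ)/def2-SVP. The climb to the transition state comes out as a 28.4 kcal/mol barrier at ωB97M-V/def2-TZVP//B3LYP-D3(BJ)/def2-SVP in the gas phase, in electronic energy, above the reactant at its lowest located minimum. The blind forecast of 24.0 kcal/mol for the barrier in electronic energy above the reactant at its lowest located minimum at ωB97M-V/def2-TZVP//B3LYP-D3(BJ)/def2-SVP in the gas phase came out 4.4 kcal/mol too low.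

Zero-point energy is the vibrational energy that every molecule keeps even in its lowest vibrational state. Counting it, the step has a 27.3 kcal/mol barrier at ωB97M-V/def2-TZVP//B3LYP-D3(BJ)/def2-SVP in the gas phase, in electronic energy with zero-point energy, above the reactant at its lowest located minimum. Enthalpy brings a 27.2 kcal/mol barrier at ωB97M-V/def2-TZVP//B3LYP-D3(BJ)/def2-SVP in the gas phase, in enthalpy, above the reactant at its lowest located minimum. Free energy brings a 27.6 kcal/mol barrier at ωB97M-V/def2-TZVP//B3LYP-D3(BJ)/def2-SVP in the gas phase, in free energy (harmonic, 1 atm), above the reactant at its lowest located minimum. Another treatment of the low modes yields a 27.5 kcal/mol barrier at ωB97M-V/def2-TZVP//B3LYP-D3(BJ)/def2-SVP in the gas phase, in free energy (low modes after Grimme, 1 atm), above the reactant at its lowest located minimum. The standard state comes next, with a 27.5 kcal/mol barrier at ωB97M-V/def2-TZVP//B3LYP-D3(BJ)/def2-SVP in the gas phase, in free energy (low modes after Grimme, 1 M), above the reactant at its lowest located minimum.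

The path ends at a -0.1 kcal/mol reaction energy at ωB97M-V/def2-TZVP//B3LYP-D3(BJ)/def2-SVP in the gas phase, in electronic energy, between the minima at the two ends of the path. The same path carries a -10.4 kcal/mol reaction energy at B3LYP-D3(BJ)/def2-SVP in the gas phase, in electronic energy, between the minima at the two ends of the path. The step also has a 1.8 kcal/mol reaction energy at ωB97M-V/def2-TZVP//B3LYP-D3(BJ)/def2-SVP in the gas phase, in electronic energy, between the reactant and the product, each at its lowest located minimum. The blind forecast of 5.0 kcal/mol for the reaction energy in electronic energy between the reactant and the product, each at its lowest located minimum at ωB97M-V/def2-TZVP//B3LYP-D3(BJ)/def2-SVP in the gas phase came out 3.2 kcal/mol too high. In solution an allylic sulfoxide is as a rule more stable than its sulfenate, so that rearrangement usually runs slightly uphill.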